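The question is how far along its path the saddle point of this step lies, and where that stands among the steps of its class.

At the reactant end of the path, before any bond has started to change, every atom of the bicycle is in place, and the reaction as drawn is `O=[C:3]1[C@@H:1]2C[C@@H](c3cccc(C(F)(F)F)c3)[C@@H:4]([CH:2]=[CH:9]2)[O:8]1>>O=[C:3]=[O:8].FC(F)(F)c1cccc([C@@H]2C[CH:1]=[CH:9][CH:2]=[CH:4]2)c1`. As drawn, from left to right, this step is a retro-Diels-Alder loss of carbon dioxide from the bicyclic adduct of a 2-pyrone and an alkene.

The reactant has two bridgehead carbons, C1 and C4, joined by three bridges of two atoms each. One bridge is the cyclic ester: C3, which carries the carbonyl oxygen, and O8, the ring oxygen. C3 is bonded to C1, and O8 is bonded to C4. The second bridge is the double bond between C9 and C2: C9 sits on C1 and C2 sits on C4, and each of them carries one hydrogen. The third bridge is saturated: a methylene group on C1, and on C4 a methine carbon that bears the aryl group, a phenyl ring with a trifluoromethyl group at its meta position. So the substituent stands next to C4, the bridgehead that holds the ester oxygen, and C1 has the unsubstituted methylene as its neighbour. Each bridgehead carries one hydrogen.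

Two bonds break: C1-C3 and C4-O8. With these two cuts the ester bridge leaves as a unit. O8-C3 rises to a double bond, and the departing fragment, `O=[C:3]=[O:8]`, is carbon dioxide, with C3 bonded to two oxygens. In the carbon skeleton left behind, C1-C9 rises to a double bond, C2-C4 rises to a double bond, and C9-C2 drops to a single bond. The remaining molecule, `FC(F)(F)c1cccc([C@H]2[CH:4]=[CH:2][CH:9]=[CH:1]C2)c1`, is a six-membered carbocycle with two double bonds. Its ring runs from the aryl-bearing carbon through C4, C2, C9 and C1 to the methylene. The aryl-bearing carbon remains a stereocentre, whereas C1 and C4 become alkene carbons with one hydrogen each. The two breaking bonds differ in kind: C1-C3 joins carbon to carbon, and C4-O8 joins carbon to oxygen. The step thus has two bonds to follow along the path, one on each bridgehead.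

Counted from the minimum at the reactant end of the path, the energies are electronic, at B3LYP-D3(BJ)/def2-SVP in the gas phase; how far a bond has come is measured by the share made of its change in Wiberg bond order from end to end of the path. 31.8 kcal/mol up to the saddle point, -8.3 kcal/mol from end to end of the path. The saddle point has C1-C3 at 1.78 Å (bond order 0.60) and C4-O8 at 2.20 Å (bond order 0.26). On the mean the two breaking bonds have come 54% of their way at the saddle point; the 246 steps of its class computed alike show a median of 54%, eight of ten between 53% and 55%: this step lies at that median. Halved at the median of their reaction energies, -9.5 kcal/mol, these steps show a median of 54% at the saddle points of the more downhill half and of 54% in the other half: within a point of each other: in this class the two halves do not part; this step is of the less downhill half. Beside two other classes computed alike, from the most downhill on, each with its median reaction energy and the median of how far the bonds have come at its saddle points: 259 steps of the kind a loss of carbon dioxide from a dioxazolone to an isocyanate (the Lossen type): -46.1 kcal/mol, 45%; this step's own class, 246 steps: -9.5 kcal/mol, 54%; 106 steps of the kind a cheletropic loss of sulfur dioxide from a 2,7-dihydrothiepine 1,1-dioxide to a hexa-1,3,5-triene whose middle double bond is cis along the chain: +12.3 kcal/mol, 64%. Of every 100 steps of this step's class 0 have the bond in C1-C3's place further along at the saddle point, 100 the one in C4-O8's place, and in 0 the two are level or no call can be made; in this step C4-O8 is the further along. In this step's class the bonds have come within one point of the class's median in eight of ten or more of the steps: so much to allow for on a next step of the class. This step's barrier is better taken from ωB97M-V/def2-TZVP, which on the same geometries gives 38.8 kcal/mol. At ωB97M-V/def2-TZVP the median reaction energy for the cheletropic loss of sulfur dioxide from a 2,7-dihydrothiepine 1,1-dioxide to a hexa-1,3,5-triene whose middle double bond is cis along the chain would be about +22 kcal/mol in place of +12.3 kcal/mol.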